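What barrier does the step `CC(C)[C:1]1=[CH:3][CH:8]=[C:6](C)[CH2:2][S:7](=O)(=O)[CH2:5]1>>CC(C)[C:1](/[CH:3]=[CH:8]\[C:6](C)=[CH2:2])=[CH2:5].O=[S:7]=O` have, and how far does that number differ from level to level?

The bonds to be broken are C5-S7 and C2-S7, and no new bond is drawn between atoms that were apart. C5-C1 rises to a double bond, as do C3-C8 and C6-C2; C1-C3 drops to a single bond, as does C8-C6. The reactant is a seven-membered ring: S7 is bonded to C5 and C2 and carries two oxygens, C1 bears the isopropyl group and C6 the methyl group. The six ring carbons remain as an open chain from C5 to C2, and S7 leaves with its two oxygens.

The step drawn here, read from left to right, is a cheletropic loss of sulfur dioxide from a 2,7-dihydrothiepine 1,1-dioxide to a hexa-1,3,5-triene whose middle double bond is cis along the chain.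

The saddle point and the minima on both sides were optimised at B3LYP-D3(BJ)/def2-SVP, and each other level is a single point on those geometries. How high does the saddle point stand above the reactant? What do the single points give for it? And what do they give for the products?

Barriers are counted from the reactant at its lowest located minimum; unless something else is named they are given in electronic energy, in the gas phase, at B3LYP-D3(BJ)/def2-SVP. Starting from the level of the optimisation, the step has a barrier in electronic energy above the reactant at its lowest located minimum at B3LYP-D3(BJ)/def2-SVP in the gas phase that comes to 22.5 kcal/mol. The next single point gives a barrier in electronic energy above the reactant at its lowest located minimum at PBE0-D3(BJ)/def2-SVP//B3LYP-D3(BJ)/def2-SVP in the gas phase that comes to 30.6 kcal/mol. The remaining one gives a barrier in electronic energy above the reactant at its lowest located minimum at ωB97M-V/def2-TZVP//B3LYP-D3(BJ)/def2-SVP in the gas phase that comes to 38.4 kcal/mol.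

Now the far end of the path, with the triene and sulfur dioxide apart. The optimisation level gives a 22.7 kcal/mol reaction energy in electronic energy between the separate, relaxed molecules of the two sides at B3LYP-D3(BJ)/def2-SVP in the gas phase. The next single point gives a 33.7 kcal/mol reaction energy in electronic energy between the separate, relaxed molecules of the two sides at PBE0-D3(BJ)/def2-SVP//B3LYP-D3(BJ)/def2-SVP in the gas phase. The remaining one gives a 27.8 kcal/mol reaction energy in electronic energy between the separate, relaxed molecules of the two sides at ωB97M-V/def2-TZVP//B3LYP-D3(BJ)/def2-SVP in the gas phase.

How far, then, does each single point stand from the barrier of the optimisation level? Taking them in the same order, in electronic energy in the gas phase, the change from B3LYP-D3(BJ)/def2-SVP to PBE0-D3(BJ)/def2-SVP//B3LYP-D3(BJ)/def2-SVP raises the barrier, counted from the reactant at its lowest located minimum, by 8.1 kcal/mol. For the remaining single point, in electronic energy in the gas phase, the change from B3LYP-D3(BJ)/def2-SVP to ωB97M-V/def2-TZVP//B3LYP-D3(BJ)/def2-SVP raises the barrier, counted from the reactant at its lowest located minimum, by 15.9 kcal/mol.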